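`CC/[N:7]=[C:2](\C)[N:9](C)[C:3](C)=O`

An ethyl group sits on N7, and a methyl group and an acetyl group sit on N9, in the reaction `CC/[N:7]=[C:2](\C)[N:9](C)[C:3](C)=O>>CC[N:7](/[C:2](C)=[N:9]/C)[C:3](C)=O`.

As drawn, from left to right, this step is a 1,3-shift of an acyl group between the two nitrogens of an amidine.

What joins the two nitrogens? That atom is C2, which bears a methyl group and is bonded to both of them. In the reactant its double bond runs to N7 and its single bond to N9. And what is the acetyl group made of? Its carbon is C3, which bears a methyl group and a doubly bonded oxygen.

Which bonds change? C3 passes from N9 to N7: C3-N9 breaks and C3-N7 forms. Between the same atoms, N9-C2 rises to a double bond and C2-N7 drops to a single bond.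

What does each nitrogen carry in the product? N7 is bonded to three carbons: C2, C3 and the ethyl carbon. N9 is bonded to two: C2 and its methyl carbon.

The level is B3LYP-D3(BJ)/def2-SVP throughout, and the kind of energy is electronic; a barrier is counted from the reactant at its lowest located minimum; a solvent model enters by single points alone, on the geometries optimised in the gas phase.

This step has a barrier of 30.3 kcal/mol in the gas phase and one of 28.2 kcal/mol in a conductor-like polarizable continuum model of toluene; the shift with the change of medium is -2.1 kcal/mol.

Taking the 86 counted steps of the class together, the barrier shifts by a median of -1.1 kcal/mol, in eight of ten steps by -2.0 kcal/mol to -0.4 kcal/mol; this step, itself counted, lies below that span.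

For a further step that belongs to this class, its barrier in the gas phase less 1.1 kcal/mol stands for the one in the conductor-like model of toluene; the margin that goes with the estimate is 0.9 kcal/mol, the span's greatest distance from the median; the margin takes up the spread of the shift: how near a continuum model comes to a real solvent is another matter; more than half of the median shift is margin here (0.9 kcal/mol of 1.1 kcal/mol): the direction carries to a further step, the size much less so.

For the step at hand, 30.3 kcal/mol less 1.1 kcal/mol gives 29.2 kcal/mol, while the conductor-like model of toluene gives 28.2 kcal/mol; the gap, 1.0 kcal/mol, lies outside the margin; with nothing taken off the gap would be 2.1 kcal/mol.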